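Here is the reaction, `C[C:4]1=[C:9](c2ccco2)[CH2:8][O:6][S@@:2](=O)[CH2:7]1>>C[C:4]([C:9](c1ccco1)=[CH2:8])=[CH2:7].O=[S:2]=[O:6]`: what does the ring go through on its way to the two products, and how high is the climb?

Begin with the drawing. In the reactant, S2 carries a second oxygen and is bonded to O6 and C7. O6 is bonded in turn to the methylene carbon C8, and C7 is a methylene carbon too. C8 hangs on C9, which bears a furan ring, and C7 hangs on C4, which bears a methyl group. C4 and C9 share the double bond of the six-membered ring.

The step drawn here, read from left to right, is a retro-hetero-Diels-Alder loss of sulfur dioxide from a sultine to a diene.

Reading from left to right, C7-S2 and C8-O6 break. C7-C4 and C9-C8 each rise to a double bond, C4-C9 drops to a single bond, and O6-S2 rises to a double bond.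

Now, what might one expect from these structures alone? The forecaster reasoned that both breaking bonds were weak. It reasoned that sulfur dioxide and a conjugated diene were stable products. The forecaster thought that the methyl group and the furan ring would lower the energy of the transition state. From these points the forecaster inferred a figure for the barrier.

The forecaster judged the carbon-sulfur bond to be softer and more polarizable than the carbon-oxygen bond. It reasoned that sulfur could tolerate partial loss of bonding while building its second double bond to oxygen. C7-S2 should therefore stretch further than C8-O6. The forecaster concluded that C7-S2 would have lost the larger fraction of its bond order, which would put it further along at the transition state.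

Let us turn to the calculation, where the reacting atoms form a ring of six atoms on an exo path. The ring starts with C7-S2 measuring 1.89 Å at the reactant end of the path and C8-O6 measuring 1.44 Å. Next the optimised structure gives lengths of 2.38 Å for C7-S2 and 1.95 Å for C8-O6 at the transition state. The forecast of 2.55 Å for C7-S2 proved 0.17 Å too long. The forecast of 2.05 Å for C8-O6 proved 0.10 Å too long, which counts as a hit.

And how far has each bond come? Here the bond orders are of Wiberg's kind, in the IAO basis and the charges are IAO charges, at B3LYP-D3(BJ)/def2-SVP. The bond order of C8-O6 at the transition state, 0.42, is larger than that of C7-S2, 0.36. C7-S2 has covered 58% of the way to its product bond order at the transition state, and C8-O6 has covered 56% of the way to its product bond order. The blind forecast that C7-S2 would be further along than C8-O6 at the transition state does not hold: C7-S2 and C8-O6 are about equally far along at the transition state. Around the carbon skeleton the calculation has a C7-C4 bond order of 1.44 at the transition state, a C9-C8 bond order of 1.37 and a C4-C9 bond order of 1.31. The path has a single stage, and the transition state is central.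

That leaves your second question, the height of the climb. For the energies, unless something else is named, barriers are counted from the minimum at the reactant end of the path and given in enthalpy, in the gas phase, at B3LYP-D3(BJ)/def2-TZVP//B3LYP-D3(BJ)/def2-SVP. The barrier in enthalpy above the minimum at the reactant end of the path in the gas phase, always with the saddle point and the minima on both sides as optimised at B3LYP-D3(BJ)/def2-SVP, comes to 19.1 kcal/mol at B3LYP-D3(BJ)/def2-SVP, 26.4 kcal/mol at M06-2X/6-311+G(d,p), 28.1 kcal/mol at M06-2X/6-31G(d), 25.1 kcal/mol at ωB97X-D/6-311+G(d,p) and 15.6 kcal/mol at B3LYP-D3(BJ)/def2-TZVP. The blind forecast of 21.0 kcal/mol for the barrier in enthalpy above the minimum at the reactant end of the path at B3LYP-D3(BJ)/def2-TZVP//B3LYP-D3(BJ)/def2-SVP in the gas phase proved 5.4 kcal/mol too high.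

The step ends with a reaction energy that comes to -0.4 kcal/mol in enthalpy between the minima at the two ends of the path at B3LYP-D3(BJ)/def2-TZVP//B3LYP-D3(BJ)/def2-SVP in the gas phase.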